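`C[C:5](C[C:9](O)(O)[C:7](=O)[OH:4])=[O:8]`

Two bonds have to be made in this step, C9-C5 and O8-H4, and two have to be given up: C9-C7 breaks and O4-H4 breaks. The reactant `C[C:5](C[C:9](O)(O)[C:7](=O)[OH:4])=[O:8]` carries a carboxylic acid group on C9, the carbon that also bears two hydroxyl groups, and a methylene group links C9 to the ketone carbon C5. C7 is the acid carbon, O4 its hydroxyl oxygen and H4 the acid hydrogen; O8 is the ketone oxygen. When H4 passes from O4 to O8 and C7 departs from C9, the fragment made of C7 and its two oxygens leaves as `O=[C:7]=[O:4]`, in which C7-O4 rises to a double bond. C9 then closes onto C5, while C5-O8 drops to a single bond and O8 becomes a hydroxyl oxygen. C9, C5 and the methylene carbon between them are now joined in a cycle, so the organic product `C[C:5]1([OH:8])C[C:9]1(O)O` is a three-membered carbon ring bearing three hydroxyl groups and a methyl group. At the saddle point the reacting atoms C9, C7, O4, H4, O8 and C5 form a ring of six atoms. The whole change reads `C[C:5](C[C:9](O)(O)[C:7](=O)[OH:4])=[O:8]>>C[C:5]1([OH:8])C[C:9]1(O)O.O=[C:7]=[O:4]`.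

The saddle point and the minima on both sides of it were optimised at B3LYP-D3(BJ)/def2-SVP in the gas phase; every other level enters as a single point on those structures. How high is the climb to this saddle point, and by how much does the answer move when the level is changed? How does the energy of the product side compare with that of the reactant side at each level? As a convention, energies are given in electronic energy at B3LYP-D3(BJ)/def2-SVP in the gas phase, unless something else is named, and a barrier is counted from the minimum at the reactant end of the path. For the climb itself, the barrier in electronic energy above the minimum at the reactant end of the path in the gas phase, always with the saddle point and the minima on both sides as optimised at B3LYP-D3(BJ)/def2-SVP, comes to 53.4 kcal/mol at B3LYP-D3(BJ)/def2-SVP, 55.0 kcal/mol at B3LYP/def2-SVP, 57.4 kcal/mol at M06-2X/def2-TZVP and 59.2 kcal/mol at ωB97M-V/def2-TZVP.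

The reaction energies come next, in the same order of levels. At the geometry's own level the calculation finds a reaction energy of 18.0 kcal/mol in electronic energy between the minima at the two ends of the path at B3LYP-D3(BJ)/def2-SVP in the gas phase. The same functional taken alone, in the same basis set, yields a reaction energy of 17.4 kcal/mol in electronic energy between the minima at the two ends of the path at B3LYP/def2-SVP//B3LYP-D3(BJ)/def2-SVP in the gas phase. The next level returns a reaction energy of 12.9 kcal/mol in electronic energy between the minima at the two ends of the path at M06-2X/def2-TZVP//B3LYP-D3(BJ)/def2-SVP in the gas phase. The fourth level has a reaction energy of 16.2 kcal/mol in electronic energy between the minima at the two ends of the path at ωB97M-V/def2-TZVP//B3LYP-D3(BJ)/def2-SVP in the gas phase.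

What remains is the distance of each barrier from that of the geometry's own level. Going from B3LYP-D3(BJ)/def2-SVP to B3LYP/def2-SVP//B3LYP-D3(BJ)/def2-SVP, in electronic energy in the gas phase, raises the barrier, counted from the minimum at the reactant end of the path, by 1.6 kcal/mol. Going from B3LYP-D3(BJ)/def2-SVP to M06-2X/def2-TZVP//B3LYP-D3(BJ)/def2-SVP, in electronic energy in the gas phase, raises the barrier, counted from the minimum at the reactant end of the path, by 4.0 kcal/mol. Going from B3LYP-D3(BJ)/def2-SVP to ωB97M-V/def2-TZVP//B3LYP-D3(BJ)/def2-SVP, in electronic energy in the gas phase, raises the barrier, counted from the minimum at the reactant end of the path, by 5.9 kcal/mol.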